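Start with what sits at the reacting atoms in `C/[N+:2]([CH2-:9])=[CH:4]\C#N.C[C:1](C)=[CH2:5]>>C[N:2]1[CH2:9][C:1](C)(C)[CH2:5][C@H:4]1C#N`: a cyano group and one hydrogen on C4, a methyl group on N2, which stands between C4 and the methylene end C9, and two methyl groups on C1 of the alkene, whose other end, C5, is a methylene. As drawn, from left to right, this step is a 1,3-dipolar cycloaddition of an azomethine ylide to an alkene. The ylide `[CH2-:9]/[N+:2](C)=[CH:4]/C#N` carries the formal positive charge on N2 and the formal negative charge on C9. The alkene `[CH2:5]=[C:1](C)C` has its double bond between C5 and C1. Two bonds form: C4-C5 joins the carbon with the cyano group to the methylene end of the alkene, and C9-C1 joins the methylene end of the ylide to the carbon with the two methyl groups. C5-C1 and N2-C4 each drop to a single bond. The product `C[N:2]1[CH2:9][C:1](C)(C)[CH2:5][C@H:4]1C#N` is a neutral five-membered ring holding N2, C9, C1, C5 and C4; C1 is now a quaternary carbon, and C4 is a stereocentre bearing the cyano group and its hydrogen. Counted from the separated molecules: electronic energies, gas phase, geometries from B3LYP-D3(BJ)/def2-SVP throughout. This step's barrier is 6.0 kcal/mol at M06-2X/def2-TZVP and 5.7 kcal/mol at ωB97M-V/def2-TZVP: it moves by -0.3 kcal/mol. The moves of 170 steps computed alike in its class have the median -0.3 kcal/mol; eight of ten of those steps lie between -0.8 kcal/mol and +0.1 kcal/mol: this step lies inside that span. At -0.3 kcal/mol the class's median move adds little, so the allowance matters most; the ωB97M-V/def2-TZVP barrier of a next step computed alike is estimated from its M06-2X/def2-TZVP barrier by adding the class's median, and 0.5 kcal/mol is the allowance: no fewer than eight of ten counted steps lay within the allowance. With nothing added this step's barriers at M06-2X/def2-TZVP and at ωB97M-V/def2-TZVP lie 0.3 kcal/mol apart; counting the median in, the sum is 5.7 kcal/mol, the distance 0.0 kcal/mol: within the allowance. This step belongs to the 170 steps counted.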